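The forecaster saw the two drawn molecules, the bonds that change, and the method to be used. It saw no energy, no length and no bond order from the calculation. The whole step is `C/[CH:7]=[C:3](\N)[CH3:2].[H]/[N:1]=[C:6](\C)N>>C[CH:7]([C:3](N)=[CH2:2])[C:6](C)(N)[NH2:1]`.

Who brings which atoms? Partner A is `C/[CH:7]=[C:3](/[CH3:2])N`, which bears C2, C3, C7 and H2, and partner B is `[H]/[N:1]=[C:6](\C)N`, which bears N1 and C6. As drawn, C6-C7 forms, N1-H2 forms and C2-H2 breaks. The double bond drawn at C3-C7 drops to a single bond, C2-C3 rises to a double bond, and C6-N1 drops to a single bond. The reacting atoms form a ring of six atoms at the transition state.

How high would the barrier be? The forecaster reasoned that the amino group on C3 should make partner A a willing ene component. It thought that the amino group of partner B should feed electron density toward C6 and leave that carbon only weakly electrophilic. The forecaster argued that such a step should want an electron-poor hydrogen acceptor, so the barrier was expected to lie above that of activated pairs. It also reasoned that the product would give up the conjugation of partner B, so the step was expected to be close to thermoneutral at best.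

What would the saddle point look like? The forecaster pictured the migrating hydrogen roughly midway between C2 and N1, with the bond to C2 expected to be clearly stretched. It thought that the new carbon-carbon contact would still be long at that point. The forecaster reasoned that the basic nitrogen should pull on the hydrogen, so the hydrogen transfer was expected to run slightly in front of the carbon-carbon bond. With thermodynamics that it judged unbiased, the forecaster concluded that the transition state should be central.

Now the calculation, beginning with the carbon-carbon contact. The optimised saddle point has C6-C7 at 2.26 Å at the transition state. For this distance, the forecast of 2.12 Å for C6-C7 is 0.14 Å shorter than the calculated value and counts as a hit.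

Next comes the hydrogen in flight. It starts with C2-H2 at 1.10 Å at the reactant end of the path, and the saddle point shows C2-H2 at 1.45 Å at the transition state. The forecast of 1.36 Å for C2-H2 is 0.09 Å shorter than the calculated value and counts as a hit. On the nitrogen side the same structure has N1-H2 at 1.27 Å.

What does the climb cost? A word on conventions: unless something else is named, an energy here is an electronic energy at ωB97M-V/def2-TZVP on geometries from B3LYP-D3(BJ)/def2-SVP in the gas phase, and a barrier is counted from the separated molecules. At the geometry level the calculation finds a barrier of 27.7 kcal/mol in electronic energy above the separated molecules at B3LYP-D3(BJ)/def2-SVP in the gas phase. The split of that number into its parts is as follows: the 41.3 kcal/mol of electronic energy to distort partner A, the 14.3 kcal/mol of electronic energy to distort partner B and the electronic interaction energy of -27.9 kcal/mol between them add up to the barrier of 27.7 kcal/mol in electronic energy above the separated molecules at B3LYP-D3(BJ)/def2-SVP in the gas phase. The single-point energy on the same geometry yields a barrier of 36.4 kcal/mol in electronic energy above the separated molecules at ωB97M-V/def2-TZVP//B3LYP-D3(BJ)/def2-SVP in the gas phase. On the height of the climb, the blind forecast of 37.0 kcal/mol for the barrier in electronic energy above the separated molecules at ωB97M-V/def2-TZVP//B3LYP-D3(BJ)/def2-SVP in the gas phase lies 0.6 kcal/mol over the calculated value and counts as a hit.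

How far have the bonds come at the top? For what follows, bond orders are Wiberg bond orders in the IAO basis and charges are IAO charges, at B3LYP-D3(BJ)/def2-SVP. Bond by bond, C6-C7 has covered 37% of the way to its product bond order at the transition state, N1-H2 has covered 54% of the way to its product bond order, and C2-H2 has covered 58% of the way to its product bond order. On average the three forming and breaking bonds stand at 50% of their change in bond order. As to where the saddle point stands along the path, the blind forecast that the transition state would be central holds: this is a central transition state.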